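The forecaster's first thought would go to the two molecules as a three-atom piece and a two-atom piece. Here is the drawing: `CS(=O)(=O)[N:8]=[N+:2]=[N-:1].FC(F)(F)OC[C:6]#[CH:5]>>CS(=O)(=O)[n:8]1[n:2][n:1][cH:5][c:6]1COC(F)(F)F`. As drawn, from left to right, this step is a 1,3-dipolar cycloaddition of an azide to an alkyne. Partner A is `CS(=O)(=O)[N:8]=[N+:2]=[N-:1]`, which bears N1, N2 and N8, and partner B is `[CH:5]#[C:6]COC(F)(F)F`, which bears C5 and C6.

I read the drawing slowly. N8 carries the sulfonyl group. N2 stands in the middle of the chain, and N1 is its open end. C5 is the alkyne end that bears hydrogen. C6 carries the side chain, a methylene group linked through oxygen to a trifluoromethyl group. Two bonds form: N8-C6 and N1-C5. The product as drawn holds a five-membered ring.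

Now the forecast, step by step. The forecaster reasoned that the sulfonyl group should make the azide electron-poor. It judged that the side chain on C6 would activate the alkyne only slightly. The forecaster expected N1-C5 to be further advanced, since that bond would join the least encumbered atoms. It expected N8-C6 to be the longer of the two, since that bond would bring the sulfonyl group next to the substituted carbon. The forecaster guessed one distance for each bond.

Next came the position of the transition state. The forecaster reasoned that the new ring would pay off only late. It concluded that no strong driving force should pull the transition state toward the product side, mistaking the direction of such a pull, which by the Hammond postulate is toward the reactant side. It therefore expected a central transition state.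

The barrier was the last question. The forecaster thought this reaction would need heating, with neither partner strongly activated. It assumed that the complex would lose residual translational and rotational freedom, and it reasoned that this loss would add to the electronic cost. The forecaster argued that the sulfonyl nitrogen beside the substituted carbon should add a further penalty. It guessed one value for the climb from the complex.

That is the whole forecast. I commit to an order for the calculation: geometry, bond orders, charge, energy.

I begin with the bond at the sulfonyl nitrogen. The optimised structure has an N8-C6 distance of 2.18 Å at the transition state. The forecast of 2.32 Å for N8-C6 was 0.14 Å too long, which counts as a hit.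

The other forming bond comes next. The same structure has an N1-C5 distance of 2.13 Å. The forecast of 2.15 Å for N1-C5 was 0.02 Å too long, which counts as a hit. The finished ring gives the scale, with an N8-C6 distance of 1.38 Å at the product end of the path and an N1-C5 distance of 1.37 Å.

Distances alone leave me short of a position on the path, so I need bond orders. Charges are IAO charges and bond orders are Wiberg bond orders in the IAO basis, at B3LYP-D3(BJ)/def2-SVP. Inside the partners I read N2-N1 with a bond order of 2.15 at the transition state and C6-C5 with a bond order of 2.52. For the forming bonds, N8-C6 stands at 21% of its change in bond order, and N1-C5 stands at 25% of its change in bond order. On average the two forming bonds stand at 23% of their change in bond order.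

What kind of saddle point is this? The blind forecast that the transition state would be central does not hold: this is an early transition state. And how many stages does the path have? The path has a single stage.

Energies are next, so I fix the convention now. The level is M06-2X/def2-TZVP//B3LYP-D3(BJ)/def2-SVP in the gas phase, the energies are given in free energy (low modes after Grimme, 1 M) and a barrier is counted from the complex of the two partners, unless something else is named.

I start with the frontier orbitals. Partner A offers the LUMO of partner A at -2.1 eV at B3LYP-D3(BJ)/def2-SVP, and partner B offers the HOMO of partner B at -8.0 eV at B3LYP-D3(BJ)/def2-SVP. The gap from the HOMO of partner B to the LUMO of partner A at B3LYP-D3(BJ)/def2-SVP, 5.9 eV, is smaller than the gap from the HOMO of partner A to the LUMO of partner B at B3LYP-D3(BJ)/def2-SVP, 8.3 eV. Then I follow the charge. Partner B has given up 0.05 e of charge at the transition state, and partner A has taken up 0.05 e of charge at the transition state. For N8 I set two points side by side: a charge of -0.52 e on N8 at the reactant end of the path and a charge of -0.46 e on N8 at the transition state. For C5 the pair is a charge of -0.20 e on C5 at the reactant end of the path and a charge of -0.20 e on C5 at the transition state.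

Now the cost of reaching that geometry. The electronic distortion energy of partner B at B3LYP-D3(BJ)/def2-SVP in the gas phase, 7.9 kcal/mol, is smaller than that of partner A, 22.1 kcal/mol. Against that cost stands an electronic interaction energy of -21.1 kcal/mol between the two distorted partners at the transition state at B3LYP-D3(BJ)/def2-SVP in the gas phase. The 22.1 kcal/mol of electronic energy to distort partner A, the 7.9 kcal/mol of electronic energy to distort partner B and the electronic interaction energy of -21.1 kcal/mol between them add up to the barrier of 8.9 kcal/mol in electronic energy above the separated molecules at B3LYP-D3(BJ)/def2-SVP in the gas phase.

I look at the far end of the path before the last height. The step as a whole comes to a -51.2 kcal/mol reaction energy at M06-2X/def2-TZVP//B3LYP-D3(BJ)/def2-SVP in the gas phase, in free energy (low modes after Grimme, 1 M), between the minima at the two ends of the path.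

One number remains, the free-energy climb from the complex. The calculation arrives at a 27.4 kcal/mol barrier at M06-2X/def2-TZVP//B3LYP-D3(BJ)/def2-SVP in the gas phase, in free energy (low modes after Grimme, 1 M), above the complex of the two partners. The blind forecast of 26.0 kcal/mol for the barrier in free energy (low modes after Grimme, 1 M) above the complex of the two partners at M06-2X/def2-TZVP//B3LYP-D3(BJ)/def2-SVP in the gas phase was 1.4 kcal/mol too low, which counts as a hit.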